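Bonds to keep straight in `C[C:9](C)(O)[C:3](=[O:6])[C:8](=O)O>>[O+:6]#[C-:3].C[C:9](C)(O)[C:8](=O)O`: C9-C8, C9-C3, C8-C3 and C3-O6. Sorted by what happens to the bonds, this step stands with steps that start from one molecule, from two public data sets, recomputed alike, in which likewise a carbon-carbon bond forms, two carbon-carbon bonds break and a carbon-oxygen double bond becomes a triple bond. The class takes in which changing bonds share an atom and leaves out all else in a structure; in size the members go up to 10 non-hydrogen atoms. The one reactant, `C[C:9](C)(O)[C:3](=[O:6])[C:8](=O)O`, is a keto acid, and the part to watch is the row of three carbons C9, C3, C8. C9 is a saturated carbon carrying two methyl groups and a hydroxyl group. C3 is the ketone carbon, double-bonded to O6, with C9 on one side and C8 on the other. C8 is the carboxylic acid carbon, so it has its own carbonyl oxygen and hydroxyl group. Note to self: the middle carbon is the one that gets taken out. C9-C3 breaks and C8-C3 breaks, which leaves C3 attached to O6 and nothing else. C3-O6 rises to a triple bond, and that pair is carbon monoxide, `[C-:3]#[O+:6]`, drawn with a formal negative charge on C3 and a formal positive charge on O6. The new bond is C9-C8, and it gives the hydroxy acid `C[C:9](C)(O)[C:8](=O)O`, where C9 now bears the carboxylic acid carbon directly. At the saddle point, three of the four labelled atoms form a ring and the other lies outside it. Gas phase, electronic energies, barriers from the minimum at the reactant end of the path; the geometries come from B3LYP-D3(BJ)/def2-SVP. 63.8 kcal/mol at M06-2X/def2-TZVP, 65.7 kcal/mol at ωB97M-V/def2-TZVP: this step's barrier moves by +1.9 kcal/mol between the two. The 37 steps of its class computed alike show +1.3 kcal/mol in the median for that change, eight of ten between 0.0 kcal/mol and +2.0 kcal/mol: this step lies inside that span. The rule to carry over to a next step of this class computed alike: barrier at M06-2X/def2-TZVP plus the class's median gives the barrier at ωB97M-V/def2-TZVP, within 1.3 kcal/mol for eight of ten or more of the steps counted. With nothing added this step's barriers at M06-2X/def2-TZVP and at ωB97M-V/def2-TZVP lie 1.9 kcal/mol apart; adding the median gives 65.1 kcal/mol and leaves 0.6 kcal/mol: within the allowance. This step is one of the 37 steps counted.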